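`COC[CH2:8][S:9][S@:5](C)=[O:3]`

The ring of five reacting atoms in which the bonds change runs through H8, C8, S9, S5 and O3, in the step drawn as `COC[CH2:8][S:9][S@:5](C)=[O:3]>>COC[CH:8]=[S:9].C[S:5][OH:3]`. The step drawn here, read from left to right, is a syn elimination of a thiosulfinate over five centres, giving a thiocarbonyl compound and a sulfenic acid. On the left stands one molecule, the thiosulfinate `COC[CH2:8][S:9][S@:5](C)=[O:3]`: its sulfinyl sulfur S5, doubly bonded to O3, is joined to S9, and S9 is joined to the methylene carbon C8. On the right stand two molecules: the thioaldehyde `COC[CH:8]=[S:9]`, with C8 doubly bonded to S9, and the sulfenic acid `C[S:5][OH:3]`, in which O3 is a hydroxyl oxygen on S5. The new bond on the product side is H8-O3. Gone from that side are H8-C8 and S9-S5, both of which break. C8-S9 rises to a double bond, and S5-O3 drops to a single bond. C8 bears a methoxymethyl group and a second hydrogen beside H8, and S5 bears a methyl group. S5 is a stereocentre in the thiosulfinate as drawn, and it is none in the sulfenic acid. Both reaction energies are taken between the separate, relaxed molecules of the two sides, the reactant side's energy being taken off the product side's; the level is B3LYP-D3(BJ)/def2-SVP in the gas phase, for geometries and harmonic frequencies too; throughout this class one molecule becomes two. In electronic energy the reaction energy is 21.8 kcal/mol, with zero-point energy 18.8 kcal/mol: this step's correction comes to -3.0 kcal/mol. Every vibration keeps some energy even at absolute zero, its zero-point energy; where one molecule splits, some of its vibrations turn into translation and rotation of the two parts, which takes from the product side's zero-point energy. Over all 8,144 computed steps in which one molecule becomes two, whatever their class, none larger than 24 non-hydrogen atoms, the corrections have their median at -3.8 kcal/mol; -5.0 kcal/mol to -2.4 kcal/mol holds four in five; a step of an unknown class can go by this: take 3.8 kcal/mol off its electronic reaction energy, give or take 1.4 kcal/mol. For the 83 steps counted in this class alone the correction has a median of -2.5 kcal/mol and spans -2.8 kcal/mol to -2.0 kcal/mol in four cases of five; this step's own correction lies under that range. Knowing the class sharpens the estimate: take 2.5 kcal/mol off the electronic reaction energy of a further step to reach the one with zero-point energy, margin 0.5 kcal/mol (how far that range reaches from its median); the margins told here describe the correction's spread, not the reaction energy's accuracy. Here the rule by the count of molecules yields 18.0 kcal/mol and the calculation 18.8 kcal/mol: a gap of 0.8 kcal/mol, inside that rule's margin of 1.4 kcal/mol. The class's rule yields 21.8 kcal/mol less 2.5 kcal/mol, that is 19.3 kcal/mol, and leaves 0.5 kcal/mol to the computed 18.8 kcal/mol: inside the class's margin of 0.5 kcal/mol; here the class's rule comes nearer; since the class's margin is the longer side of the class's range, a step beyond the end nearer the median can still lie inside that margin.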